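Which bonds have to be made and broken in `C[C:7](=[CH2:1])[C:3](C)=[N+:8]=[N-:5]>>C[C:7]1=[C:3](C)[N:8]=[N:5][CH2:1]1`? As drawn, from left to right, this step is a 1,5-electrocyclisation of a vinyldiazo compound to a 3H-pyrazole.

Which bonds change? The one bond made is C1-N5, and none is broken. C1-C7 drops to a single bond, C3-N8 drops to a single bond, and C7-C3 rises to a double bond.

What stands at the reacting atoms of the open-chain reactant? C1 is a methylene end, double-bonded to C7. C7 carries a methyl group, and so does its neighbour C3. N8 bears the formal positive charge and N5 the formal negative one.

What is new in the product? It is a five-membered ring of C1, C7, C3, N8 and N5, in which the methylene C1 links C7 to N5 and neither nitrogen carries a formal charge.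

Both barriers are electronic energies in the gas phase, counted from the reactant at its lowest located minimum, on geometries from B3LYP-D3(BJ)/def2-SVP.

26.0 kcal/mol at B3LYP/def2-SVP, 25.7 kcal/mol at B3LYP-D3(BJ)/def2-SVP: this step's barrier moves by -0.3 kcal/mol between the two. Eight of ten of the 65 steps of its class computed alike show a move between -0.7 kcal/mol and -0.1 kcal/mol, with a median of -0.3 kcal/mol: this step lies inside that span. A small median move, -0.3 kcal/mol: the allowance is what to mind; take the barrier at B3LYP/def2-SVP of a next step computed alike and add the median of its class; the barrier at B3LYP-D3(BJ)/def2-SVP should lie within 0.4 kcal/mol of that: of the steps counted, eight of ten or more bear that out. Left as it stands, this step's 26.0 kcal/mol at B3LYP/def2-SVP lies 0.3 kcal/mol from its barrier at B3LYP-D3(BJ)/def2-SVP; the class's median added gives a sum of 25.7 kcal/mol, 0.0 kcal/mol away: within the allowance. The 65 steps counted include this step.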